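Open with the frontier orbitals of the two molecules on the board, where partner A is `[O:7]=[c:2]1cccc([N+](=O)[O-])[nH:6]1`, which bears C2, N6, O7 and H6, and partner B is `[OH2:4]`, which bears O4 and H4. Partner A has the HOMO of partner A at -7.0 eV at B3LYP-D3(BJ)/ma-def2-SVP (with p functions on hydrogen) and the LUMO of partner A at -3.6 eV at B3LYP-D3(BJ)/ma-def2-SVP (with p functions on hydrogen). Partner B has the HOMO of partner B at -8.8 eV at B3LYP-D3(BJ)/ma-def2-SVP (with p functions on hydrogen) and the LUMO of partner B at 1.2 eV at B3LYP-D3(BJ)/ma-def2-SVP (with p functions on hydrogen). Which occupied orbital lies closer to which empty one? The gap from the HOMO of partner B to the LUMO of partner A at B3LYP-D3(BJ)/ma-def2-SVP (with p functions on hydrogen), 5.2 eV, is smaller than the gap from the HOMO of partner A to the LUMO of partner B at B3LYP-D3(BJ)/ma-def2-SVP (with p functions on hydrogen), 8.2 eV. Keep that pairing in mind while you look at the step itself, written out with its reacting atoms labelled: `O=[N+]([O-])c1ccc[c:2](=[O:7])[nH:6]1.[OH2:4]>>O=[N+]([O-])c1ccc[c:2]([OH:7])[n:6]1.[OH2:4]`. The step drawn here, read from left to right, is a tautomerisation by a 1,3-proton shift over one relay molecule.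

Now read the drawing with me. What has to change? H6 sits on N6 on the left side of the arrow and on O4 on the right side, and H4 sits on O4 on the left side and on O7 on the right side. That makes two bonds to form, H6-O4 and O7-H4, and two to break, H6-N6 and O4-H4. C2-O7 drops to a single bond. What stands next to the reacting atoms? C2 carries O7 and is bonded directly to N6, and the nitro group stands on the ring carbon at the other side of N6. O4 of partner B takes H6 and hands on H4.

So three questions are open. How far has each hydrogen travelled at the saddle point? Which partner gives up electrons on the way? And how high is the climb?

Take the geometry. The optimised saddle point has lengths of 1.14 Å for H6-O4 and 1.43 Å for O7-H4 and 1.39 Å for H6-N6 and 1.08 Å for O4-H4 at the transition state. To say how far each bond has come, you need a yardstick: charges are IAO charges and bond orders are Wiberg bond orders in the IAO basis, at B3LYP-D3(BJ)/ma-def2-SVP (with p functions on hydrogen). Start with the two bonds around H6. H6-O4 stands at 59% of its change in bond order at the transition state, and H6-N6 stands at 58% of its change in bond order. Now the two bonds around H4. O7-H4 stands at 30% of its change in bond order, and O4-H4 stands at 31% of its change in bond order. Along the path O7-H4 and O4-H4 change together. Set the pairs side by side: H6-O4 is further along than O7-H4 at the transition state, and H6-N6 is further along than O4-H4 at the transition state. Where does that place the saddle point between the two ends? The saddle point is central, and the path has a single stage.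

Which partner gives up electrons? Partner B has given up 0.16 e of charge at the transition state, and partner A has taken up 0.16 e of charge at the transition state. On O4 the calculation has -0.75 e on O4 at the reactant end of the path and -0.60 e on O4 at the transition state.

Now the energies. Unless something else is named, an energy here is an electronic energy at B3LYP-D3(BJ)/def2-TZVP on geometries from B3LYP-D3(BJ)/ma-def2-SVP (with p functions on hydrogen) in a conductor-like polarizable continuum model of water and a barrier is counted from the complex of the two partners; the geometries were optimised in that medium too. How high is the climb, then? You are looking at a 13.3 kcal/mol barrier at B3LYP-D3(BJ)/def2-TZVP//B3LYP-D3(BJ)/ma-def2-SVP (with p functions on hydrogen) in a conductor-like polarizable continuum model of water, in electronic energy, above the complex of the two partners. What does it cost to bend each partner into shape? The 39.7 kcal/mol of electronic energy to distort partner A, the 6.6 kcal/mol of electronic energy to distort partner B and the electronic interaction energy of -39.9 kcal/mol between them add up to the barrier of 6.4 kcal/mol in electronic energy above the separated molecules at B3LYP-D3(BJ)/ma-def2-SVP (with p functions on hydrogen) in a conductor-like polarizable continuum model of water. And where does the step end? It ends with a -0.3 kcal/mol reaction energy at B3LYP-D3(BJ)/def2-TZVP//B3LYP-D3(BJ)/ma-def2-SVP (with p functions on hydrogen) in a conductor-like polarizable continuum model of water, in electronic energy, between the minima at the two ends of the path.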